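I start from the step as drawn: `[CH2:5]=[CH2:2].C[CH:7](O)[CH:3](N)O>>[CH3:5][CH3:2].C/[C:7](O)=[C:3](\N)O`. Two bonds have to form, C2-H7 and C5-H3. Two bonds have to break, C7-H7 and C3-H3. C3-C7 rises to a double bond. C2-C5 drops to a single bond. So H7 leaves C7 and lands on C2, and H3 leaves C3 and lands on C5. All of this is one step. I write down the atoms that take part: C2, H7, C7, C3, H3, C5. At the saddle point these reacting atoms form a ring of six atoms.

Now the geometries. The saddle point and the minima on both sides were optimised at B3LYP-D3(BJ)/def2-SVP. Every other level I look at is a single point on those geometries. I have three questions. How high is the barrier at the level of the geometries? How far does that number differ at each other level? What becomes of the reaction energy?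

I fix my terms first. Unless something else is named, an energy here is an electronic energy at B3LYP-D3(BJ)/def2-SVP in the gas phase, and a barrier is counted from the separated molecules. I begin at home. The calculation finds a barrier of 40.6 kcal/mol in electronic energy above the separated molecules at B3LYP-D3(BJ)/def2-SVP in the gas phase. The step as a whole comes with a -9.6 kcal/mol reaction energy in electronic energy between the separate, relaxed molecules of the two sides at B3LYP-D3(BJ)/def2-SVP in the gas phase. That is my reference point.

Next I keep the basis set. Here the saddle point stands at a barrier of 45.5 kcal/mol in electronic energy above the separated molecules at B3LYP/def2-SVP//B3LYP-D3(BJ)/def2-SVP in the gas phase. Which way is the shift, and how big is it? In electronic energy in the gas phase, the change from B3LYP-D3(BJ)/def2-SVP to B3LYP/def2-SVP//B3LYP-D3(BJ)/def2-SVP raises the barrier, counted from the separated molecules, by 4.8 kcal/mol. The two sides now come with a -10.6 kcal/mol reaction energy in electronic energy between the separate, relaxed molecules of the two sides at B3LYP/def2-SVP//B3LYP-D3(BJ)/def2-SVP in the gas phase. I note that and move on.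

Now I change the basis set as well. This single point yields a barrier of 53.1 kcal/mol in electronic energy above the separated molecules at M06-2X/def2-TZVP//B3LYP-D3(BJ)/def2-SVP in the gas phase. I ask the same question about the shift. In electronic energy in the gas phase, the change from B3LYP-D3(BJ)/def2-SVP to M06-2X/def2-TZVP//B3LYP-D3(BJ)/def2-SVP raises the barrier, counted from the separated molecules, by 12.4 kcal/mol. For the reaction I write down a -6.6 kcal/mol reaction energy in electronic energy between the separate, relaxed molecules of the two sides at M06-2X/def2-TZVP//B3LYP-D3(BJ)/def2-SVP in the gas phase.

One level remains, with the basis set I have just used. On the same geometries I get a barrier of 52.9 kcal/mol in electronic energy above the separated molecules at ωB97M-V/def2-TZVP//B3LYP-D3(BJ)/def2-SVP in the gas phase. I check the shift once more. In electronic energy in the gas phase, the change from B3LYP-D3(BJ)/def2-SVP to ωB97M-V/def2-TZVP//B3LYP-D3(BJ)/def2-SVP raises the barrier, counted from the separated molecules, by 12.2 kcal/mol. The last entry in my notes is a -6.2 kcal/mol reaction energy in electronic energy between the separate, relaxed molecules of the two sides at ωB97M-V/def2-TZVP//B3LYP-D3(BJ)/def2-SVP in the gas phase.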